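Let us start with what the forecaster has on the board: the drawn reaction, `N[CH:4](C[C:3](=O)[NH2:6])[OH:7]>>N[C:4](C[CH:3]=O)=[O:7].[NH3:6]`, the list of bonds that change, and the question. It has no geometry and no energy. We read the same drawing. C4 carries an amino group, the hydrogen H4 and the hydroxyl oxygen O7 with H7 on it. A methylene group links C4 to the amide carbon C3, which bears N6. In the products the former H4 sits on C3, now an aldehyde carbon, the former H7 sits on N6, and N6 has left as ammonia. Two bonds form, C3-H4 and N6-H7. Three bonds break, namely C4-H4, O7-H7 and C3-N6. The atoms C4, H4, C3, N6, H7 and O7 close a ring of six at the transition state.

From this the forecaster reasoned that a hydride shift onto an amide carbon should be hard. It thought that the nitrogen lone pair would deactivate that carbon, and that the bond from C3 to N6 would resist cleavage until the nitrogen is protonated. The proton was expected to arrive only in the same motion, so the forecaster pictured a transition state that would carry all these partial changes at once. It expected no help from the methylene group and only weak help from the amino group on C4, and it guessed a barrier accordingly. The forecaster judged reactant and products to be close in energy, so it expected a central transition state. The hydride motion was thought to be the most demanding one, so C4-H4 should be clearly stretched, and the forecaster thought that the proton on O7 would trail somewhat.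

Now we go to the optimised saddle point, bond by bond. The hydride's old bond starts with C4-H4 at 1.12 Å at the reactant end of the path, and at the saddle point we find C4-H4 at 1.72 Å at the transition state. The forecast of 1.35 Å for C4-H4 was 0.37 Å too short. The new bond of that hydrogen shows C3-H4 at 1.49 Å. On the proton side we begin from O7-H7 at 0.97 Å at the reactant end of the path and arrive at O7-H7 at 1.04 Å at the transition state. On this distance, the forecast of 1.15 Å for O7-H7 was 0.11 Å too long, which counts as a hit. The leaving nitrogen stands with C3-N6 at 1.51 Å.

How far has each bond come? A word on definitions: charges are IAO charges and bond orders are Wiberg bond orders in the IAO basis, at B3LYP-D3(BJ)/def2-SVP. C4-H4 has made 69% of its change in bond order at the transition state, and C3-H4 has made 50% of its change in bond order. For the proton, O7-H7 has made 29% of its change in bond order, and N6-H7 has made 28% of its change in bond order. For the bond to the leaving group, C3-N6 has made 27% of its change in bond order. On average the several forming and breaking bonds stand at 41% of their change in bond order. As to where the saddle point lies on the path, the blind forecast that the transition state would be central holds: the transition state is central.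

That leaves the height. The convention: barriers are counted from the minimum at the reactant end of the path; unless something else is named they are given in electronic energy, in the gas phase, at ωB97M-V/def2-TZVP//B3LYP-D3(BJ)/def2-SVP. The products' end lies at a reaction energy in electronic energy between the minima at the two ends of the path at ωB97M-V/def2-TZVP//B3LYP-D3(BJ)/def2-SVP in the gas phase that comes to 3.9 kcal/mol. For the climb the calculation yields a barrier in electronic energy above the minimum at the reactant end of the path at ωB97M-V/def2-TZVP//B3LYP-D3(BJ)/def2-SVP in the gas phase that comes to 63.8 kcal/mol. The blind forecast of 66.0 kcal/mol for the barrier in electronic energy above the minimum at the reactant end of the path at ωB97M-V/def2-TZVP//B3LYP-D3(BJ)/def2-SVP in the gas phase was 2.2 kcal/mol too high.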